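What can be read off the drawing before any calculation? The acetyl member runs `CC(=O)[CH:4]=[N+:3]=[N-:9].C[C:5]#[CH:2]>>CC(=O)[C@@H:4]1[N:3]=[N:9][CH:2]=[C:5]1C`. C4-C5 and N9-C2 form, and the ring closes through C4, N3, N9, C2 and C5. The partner is propyne in both members, with its methyl group on C5 and its hydrogen on C2. C4-N3 drops to a single bond. C5-C2 is a triple bond in propyne and a double bond in the ring. The one thing that differs sits on C4: an acetyl group in `CC(=O)[CH:4]=[N+:3]=[N-:9]`, a phenyl group in `[N-:9]=[N+:3]=[CH:4]c1ccccc1`. C4 gains a bond in this step: the change stands directly on a reacting atom.

What should such a change do? The forecaster reasoned that the filled orbital of the diazo compound would govern the reaction. It reasoned that the acetyl group would draw charge from C4 into its oxygen and would pull that orbital down. It expected the phenyl group to leave that orbital high. The forecaster concluded that the phenyl member would have the lower barrier and guessed a size for the gap.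

The setting, unless another is named: electronic energy, ωB97M-V/def2-TZVP//B3LYP-D3(BJ)/def2-SVP, the gas phase, with a barrier measured from the separated molecules. The blind forecast that the phenyl member would have the lower barrier holds: the barrier in electronic energy above the separated molecules at ωB97M-V/def2-TZVP//B3LYP-D3(BJ)/def2-SVP in the gas phase for the acetyl member, 19.9 kcal/mol, is higher than that for the phenyl member, 18.0 kcal/mol. As for the size of the gap, the blind forecast of 4.0 kcal/mol for the gap by which the phenyl member would lie below the other, both barriers taken in electronic energy above the separated molecules at ωB97M-V/def2-TZVP//B3LYP-D3(BJ)/def2-SVP in the gas phase, came out 2.1 kcal/mol too large. The barrier in electronic energy above the separated molecules at ωB97M-V/def2-TZVP//B3LYP-D3(BJ)/def2-SVP in the gas phase of the acetyl member lies 1.9 kcal/mol above that of the phenyl member.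

What has to be known next is what each transition state looks like, one bond at a time. Charges are IAO charges and bond orders are Wiberg bond orders in the IAO basis, at B3LYP-D3(BJ)/def2-SVP. The group stands on C4. The next bond to ask about is C4-C5, and with it the charges on the alkyne carbons C5 and C2. The two members are about the same in the C4-C5 distance, the charge on C5 and the charge on C2, all at the transition state. What of N9-C2, the bond at the other end of the diazo unit? N9-C2 at the transition state of the phenyl member, 2.23 Å, is longer than that bond at the transition state of the acetyl member, 2.18 Å. Does either member have one new bond further along than the other? N9-C2 and C4-C5 are about equally far along at the transition state of the acetyl member, and C4-C5 and N9-C2 are about equally far along at the transition state of the phenyl member. Where on the path do the saddle points stand? The transition state is early in both members.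

One charge remains to be asked about: what sits on C4, the atom that carries the group? The charge on C4 at the transition state of the acetyl member, -0.18 e, is more negative than that at the transition state of the phenyl member, -0.13 e. Where does each step end, once the ring is closed? The reaction energy in electronic energy between the separate, relaxed molecules of the two sides at ωB97M-V/def2-TZVP//B3LYP-D3(BJ)/def2-SVP in the gas phase for the acetyl member, -48.3 kcal/mol, is higher than that for the phenyl member, -52.3 kcal/mol. How do the two barriers stand at the level of the geometries themselves? The barrier in electronic energy above the separated molecules at B3LYP-D3(BJ)/def2-SVP in the gas phase for the phenyl member, 14.5 kcal/mol, is lower than that for the acetyl member, 15.7 kcal/mol.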